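`C=CC[N:4]=[N+:7]=[N-:2].COC(OC)[C:6]#[CH:8]`

Two bonds have to be made in this step, N4-C6 and N2-C8, and each joins an atom of one molecule to an atom of the other. The reaction as drawn is `C=CC[N:4]=[N+:7]=[N-:2].COC(OC)[C:6]#[CH:8]>>C=CC[n:4]1[n:7][n:2][cH:8][c:6]1C(OC)OC`. The azide `C=CC[N:4]=[N+:7]=[N-:2]` holds a chain of three nitrogens: N4 is bonded to a methylene carbon that also carries a vinyl group, N7 is the middle nitrogen with a formal positive charge, and N2 is the terminal nitrogen with a formal negative charge. The alkyne `[CH:8]#[C:6]C(OC)OC` holds a triple bond between C6 and C8. C8 is the terminal carbon and bears a hydrogen, while C6 bears the carbon with the two methoxy groups. The two ends of the nitrogen chain are thus tied to the two ends of the triple bond: N4 goes to C6 and N2 goes to C8. On the right, `C=CCn1nncc1C(OC)OC` holds a five-membered ring of three nitrogens and two carbons. The carbon-carbon double bond of the allyl chain appears unchanged there, and so do the two methoxy groups. The step drawn here, read from left to right, is a 1,3-dipolar cycloaddition of an azide to an alkyne.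

The structures leave open how N4-C6 and N2-C8 develop along the path. Unless something else is named, an energy here is an electronic energy at B3LYP-D3(BJ)/def2-SVP in the gas phase and a barrier is counted from the complex of the two partners. Bond orders are Wiberg bond orders in the IAO basis. Where does the transition state lie? The transition state comes at 31% of the stretch of the path in which the bonds change. The atoms to watch at that point are N4 and C6, and N2 and C8: at 31% of the stretch of the path in which the bonds change, the electronic energy at B3LYP-D3(BJ)/def2-SVP in the gas phase is 14.9 kcal/mol above the complex of the two partners, with N4-C6 at 2.16 Å (bond order 0.27), N2-C8 at 2.20 Å (0.29). For the climb to this point the calculation gives a 14.9 kcal/mol barrier in electronic energy above the complex of the two partners at B3LYP-D3(BJ)/def2-SVP in the gas phase. Beside it stands a 19.0 kcal/mol barrier in electronic energy above the complex of the two partners at ωB97M-V/def2-TZVP//B3LYP-D3(BJ)/def2-SVP in the gas phase. How far have the bond changes come at the transition state? Judged by how far the bond changes have come at the transition state, 21% on average (under 40% early, over 60% late), the transition state is early; the per cent of the stretch says where it lies on the way, which is another measure. Which of the two new bonds has come further there? N4-C6 and N2-C8 are about equally far along at the transition state. Do the two bonds change together or one after the other? Along the path N2-C8 and N4-C6 change together. Along the path the bonds change in one stage. For each bond taken on its own, N4-C6 is half changed at 56% of the stretch of the path in which the bonds change, and N2-C8 is half changed at 55% of that stretch. Then the bonds to look at are N4-C6 and N2-C8: at 76% of the stretch of the path in which the bonds change, the electronic energy at B3LYP-D3(BJ)/def2-SVP in the gas phase is 27.3 kcal/mol below the complex of the two partners, with N4-C6 at 1.68 Å (bond order 0.91), N2-C8 at 1.65 Å (1.00). The path goes on beyond the point at 76% of that stretch: the energy there is still 46.6 kcal/mol above the minimum at the product end of the path. The step comes out with a reaction energy that comes to -73.9 kcal/mol in electronic energy between the minima at the two ends of the path at B3LYP-D3(BJ)/def2-SVP in the gas phase.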